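`[CH:4]#[N+:9][NH-:1].C/[CH:2]=[CH:5]/C`

Notes to self on the ring of five reacting atoms: C4, N9, N1, C5, C2. Three of them come from `[CH:4]#[N+:9][NH-:1]`, where C4 is one terminus, N1 the other, and N9 sits between them with the formal positive charge while N1 bears the negative one. The other two come from `C/[CH:2]=[CH:5]/C`, the alkene carbons C2 and C5, each with one methyl group and one hydrogen, arranged trans across the double bond. The product is `C[C@@H:2]1[CH:4]=[N:9][NH:1][C@H:5]1C`, a five-membered ring in which both methyl-bearing carbons have become stereocentres.

Reading the drawings against each other: C4-C2 forms and N1-C5 forms. These two new bonds close the ring. C2-C5 drops to a single bond. C4-N9 is drawn triple in the reactant and double in the product. Nothing breaks outright; no atom leaves the ring.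

Questions to carry along the path. Where do the atoms stand at the start of the stretch in which the bonds change, and what is the energy there? Where on that stretch does the transition state lie? How high is the barrier? How many stages does the path have? Where does each of the two new bonds reach the midpoint of its change? What do the two new bonds look like at the product end?

Conventions, once and for all: the bond orders are of Wiberg's kind, in the IAO basis and the charges are IAO charges. Also, unless something else is named, an energy here is an electronic energy at B3LYP-D3(BJ)/def2-SVP in the gas phase, and a barrier is counted from the complex of the two partners.

Start at the reactant end and look at the two gaps between the partners, carbon to carbon and nitrogen to carbon. In the calculation, 1% into the stretch of the path in which the bonds change, the electronic energy at B3LYP-D3(BJ)/def2-SVP in the gas phase stands at 7.3 kcal/mol above the complex of the two partners; C4-C2 is 2.64 Å long (bond order 0.06), N1-C5 is 2.73 Å long (0.05).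

Next thing to find is the top of the profile. Computed along this stretch, the transition state lies at 29% of the stretch of the path in which the bonds change. As a label for it, judged by how far the bond changes have come, the transition state is early. The saddle point itself gives a barrier of 12.0 kcal/mol in electronic energy above the complex of the two partners at B3LYP-D3(BJ)/def2-SVP in the gas phase. A single-point check on the same geometry gives a barrier of 13.8 kcal/mol in electronic energy above the complex of the two partners at ωB97M-V/def2-TZVP//B3LYP-D3(BJ)/def2-SVP in the gas phase.

On the number of stages, the path has a single stage.

Now the two new bonds, each taken on its own. For the carbon-carbon one, C4-C2 reaches half of its change at 43% of the stretch of the path in which the bonds change. For the nitrogen-carbon one, N1-C5 reaches half of its change at 54% of that stretch.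

Finally the product end. What to look at there: the same two distances and their bond orders, now inside a closed ring, and where the energy stands relative to the complex. The optimised path shows that 98% into the stretch of the path in which the bonds change, the electronic energy at B3LYP-D3(BJ)/def2-SVP in the gas phase stands at 43.9 kcal/mol below the complex of the two partners; C4-C2 is 1.54 Å long (bond order 0.98), N1-C5 is 1.71 Å long (0.88).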